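`Cl[C:1](=[CH2:4])[CH:8]=[O:5].CS/[CH:3]=[CH:9]/C`

Let us read the board first. C1 carries a chlorine, and it is bonded to the methylene end C4 and to the aldehyde carbon C8, whose oxygen is O5. On the other molecule a methylthio group stands on C3 and a methyl group on C9, and a double bond joins C3 and C9. We write the step as drawn: `Cl[C:1](=[CH2:4])[CH:8]=[O:5].CS/[CH:3]=[CH:9]/C>>CS[C@@H:3]1[O:5][CH:8]=[C:1](Cl)[CH2:4][C@H:9]1C`. Two bonds form, C4-C9 and O5-C3, and a six-membered ring closes. C8-O5, C1-C4 and C3-C9 drop to single bonds, and C1-C8 rises to a double bond.

As drawn, from left to right, this step is a hetero-Diels-Alder reaction of a heterodiene with an alkene. The group on the alkene carbon without the donor sits under the heterodiene's two inner atoms, and the donor group on the alkene points away from them.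

What would we say from these structures alone? The forecaster reasoned that the carbonyl and the chlorine make the heterodiene poor in electrons. It reasoned that the sulfur lone pair makes the alkene rich in them. The forecaster argued that this polarity would lower the barrier. The forecaster expected the methyl group on C9 to add some cost. For the energy of the whole step, trading two pi bonds for two new single bonds should release energy. The forecaster thought that losing part of the conjugation in the heterodiene would dampen that release. It also expected the substituents on the new ring to dampen it.

We need one convention for the whole board: unless the sentence names something else, read every energy as electronic energy at ωB97M-V/def2-TZVP on geometries from B3LYP-D3(BJ)/def2-SVP in the gas phase and every barrier as measured from the separated molecules. This step's numbers are for its endo transition state. Endo and exo go by the alkene's methyl group here, and not by its thioether group. The calculation gives a barrier of 16.4 kcal/mol at ωB97M-V/def2-TZVP//B3LYP-D3(BJ)/def2-SVP in the gas phase, in electronic energy, above the separated molecules. The blind forecast of 22.0 kcal/mol for the barrier in electronic energy above the separated molecules at ωB97M-V/def2-TZVP//B3LYP-D3(BJ)/def2-SVP in the gas phase proved 5.6 kcal/mol too high.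

Now we take that bare electronic number through the other kinds of energy. The next entry is a barrier of 18.5 kcal/mol at ωB97M-V/def2-TZVP//B3LYP-D3(BJ)/def2-SVP in the gas phase, in electronic energy with zero-point energy, above the separated molecules. Beside it we write a barrier of 17.6 kcal/mol at ωB97M-V/def2-TZVP//B3LYP-D3(BJ)/def2-SVP in the gas phase, in enthalpy, above the separated molecules.

The free energy of activation is the difference in Gibbs free energy between the saddle point and the separated molecules at a given temperature and standard state. For this step we find a barrier of 32.1 kcal/mol at ωB97M-V/def2-TZVP//B3LYP-D3(BJ)/def2-SVP in the gas phase, in free energy (harmonic, 1 atm), above the separated molecules. The low modes come next, and there we have a barrier of 32.4 kcal/mol at ωB97M-V/def2-TZVP//B3LYP-D3(BJ)/def2-SVP in the gas phase, in free energy (low modes after Grimme, 1 atm), above the separated molecules.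

The standard state is the remaining choice on our board. The harmonic treatment comes to a barrier of 30.2 kcal/mol at ωB97M-V/def2-TZVP//B3LYP-D3(BJ)/def2-SVP in the gas phase, in free energy (harmonic, 1 M), above the separated molecules. The treatment after Grimme comes to a barrier of 30.5 kcal/mol at ωB97M-V/def2-TZVP//B3LYP-D3(BJ)/def2-SVP in the gas phase, in free energy (low modes after Grimme, 1 M), above the separated molecules.

Where does the step lead? The path ends with a reaction energy of -28.2 kcal/mol at ωB97M-V/def2-TZVP//B3LYP-D3(BJ)/def2-SVP in the gas phase, in electronic energy, between the minima at the two ends of the path. We also find a reaction energy of -25.1 kcal/mol at B3LYP-D3(BJ)/def2-SVP in the gas phase, in electronic energy, between the minima at the two ends of the path. The step delivers a reaction energy of -33.3 kcal/mol at ωB97M-V/def2-TZVP//B3LYP-D3(BJ)/def2-SVP in the gas phase, in electronic energy, between the separate, relaxed molecules of the two sides. The blind forecast of -20.0 kcal/mol for the reaction energy in electronic energy between the separate, relaxed molecules of the two sides at ωB97M-V/def2-TZVP//B3LYP-D3(BJ)/def2-SVP in the gas phase proved 13.3 kcal/mol too high.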